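Question: for the step `Nc1[nH][cH:4][c:1]([OH:8])[n:2]1>>NC1=[N+:2]=[C-:1][C@@H:4]([OH:8])N1`, how high is the barrier, how long are the two changing bonds to oxygen at the transition state, and where on the path does the saddle point lie?

The forecaster could see the two drawn structures, the list of bonds that change, the level and the medium; it could see no number of the calculation. The structures say this much. The reactant `Nc1[n:2][c:1]([OH:8])[cH:4][nH]1` is a five-membered ring in which C1 carries the hydroxyl oxygen O8 and stands between N2 and C4. In the product `NC1=[N+:2]=[C-:1][C@@H:4]([OH:8])N1` the hydroxyl group stands on C4, which also keeps its hydrogen. C1 is drawn with a formal negative charge and N2 with a formal positive charge. O8-C4 forms and C1-O8 breaks, so the reacting atoms O8, C1 and C4 make a ring of three atoms at the transition state.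

The forecaster reasoned that a shift of an oxygen group from one carbon to its neighbour should be costly in any case. It thought that oxygen would bridge poorly, and that the receiving carbon should be poor in electrons to take it up. In the forecaster's view C4 would have no empty orbital to offer, and the amino group and the ring nitrogens would make the ring rich in electrons. It expected only some help from the lone pair of N2 as the oxygen leaves C1. The forecaster concluded that the barrier should lie above what organic reactions usually need. The forecaster judged that the product would be a very unstable isomer. It inferred that the transition state should therefore be late. The breaking bond was expected to be stretched a good way, and the forming bond was expected to be close to an ordinary single bond between carbon and oxygen.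

Now the geometry. The calculation gives C1-O8 measuring 1.35 Å at the reactant end of the path and O8-C4 measuring 1.39 Å at the product end of the path as the two reference lengths. At the saddle point it finds O8-C4 at 1.79 Å and C1-O8 at 1.72 Å at the transition state, with a single imaginary frequency of 551i cm-1. In what follows, by bond order is meant the Wiberg bond order in the IAO basis, by charge the IAO charge. According to the calculation, O8-C4 has covered 44% of the way to its product bond order at the transition state, and C1-O8 has covered 43% of the way to its product bond order.

Now the energy. A word on convention: unless something else is named, an energy here is an electronic energy at B3LYP-D3(BJ)/def2-SVP in the gas phase, and a barrier is counted from the minimum at the reactant end of the path. The calculation gives a barrier of 99.7 kcal/mol in electronic energy above the minimum at the reactant end of the path at B3LYP-D3(BJ)/def2-SVP in the gas phase. For the whole step it gives a reaction energy of 61.2 kcal/mol in electronic energy between the minima at the two ends of the path at B3LYP-D3(BJ)/def2-SVP in the gas phase.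

The verdicts follow, guess by guess. On the height: the blind forecast of 65.0 kcal/mol for the barrier in electronic energy above the minimum at the reactant end of the path at B3LYP-D3(BJ)/def2-SVP in the gas phase came out 34.7 kcal/mol too low. On the forming bond: the blind forecast of 1.62 Å for O8-C4 at the transition state came out 0.17 Å too short. On the breaking bond: the forecast of 1.95 Å for C1-O8 came out 0.23 Å too long. On the place of the saddle point: the blind forecast that the transition state would be late does not hold: the saddle point is central.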